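I begin with the bonds of this step: `[Au+:5]<-1(<-[C:2](c2c(nc(N)c(C(=O)c3cccs3)c2)[NH2:1])#[C:4]1C)<-[P:3](c1ccccc1)(C)C>>[Au:5]([C:2]1c2c(nc(N)c(c2)C(=O)c2sccc2)[NH2+:1][C:4]=1C)<-[P:3](C)(c1ccccc1)C`. By the drawing, C4-N1 forms, and Au5-C4 breaks. What happens here is the closure of a five-membered ring by a neighbouring heteroatom on a gold-bound alkyne. I read the labels with care. N1 is an amino nitrogen on a pyridine ring, and the alkyne sits on the neighbouring ring carbon through C2. C4 is the other alkyne carbon, and it carries a methyl group. Both geometries and energies were obtained with OrbMol v2, which is a neural network potential. The same pyridine ring also bears another amino group and a ketone with a thienyl group. In the end drawing, the new ring holds N1, the ring carbons bearing N1 and C2, then C2 and C4. Gold stays on C2 there, and N1 carries the positive charge. What sits on the metal? The ligands of Au5 at the start include dimethylphenylphosphine. An arrow in the drawing shows a ligand atom that lends electrons to the metal, and arrows from neighbouring carbons stand for one side-on hold. In my drawing, C2 and C4 form that unit on Au5. The whole carries one positive charge, with no counterion.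

The forecaster was given the structures, the type of step, the method and a remark on the start, and no number. The forecaster saw an electron-rich phosphine on gold, remote from the forming bond, which pulled less on the alkyne than a poorer donor would, while the positive charge kept the triple bond reasonably activated. It judged N1 a weak nucleophile: the lone pair was shared with the pyridine ring, that ring was drained further by its ring nitrogen and the acyl group, and the other amino group offset this only in part. Attack, it reasoned, forced N1 to give up this conjugation and pyramidalise. The forecaster judged the geometry poor as well, with N1 having to reach the far alkyne carbon, C4, while the angles at C2 bent strongly. The methyl on C4 hindered the approach a little, yet it helped carry positive charge. The product put the charge on a strongly acidic ammonium nitrogen with no base nearby, so the forecaster called the step clearly uphill, with a late saddle point. There it pictured the new bond well advanced and gold slipped toward C2, on the way to a vinyl gold product.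

Now I turn to the calculation. I take the forming bond first. C4-N1 is 2.27 Å in the transition state and 1.52 Å in the product form. The forecast of 1.97 Å for C4-N1 at the transition state ended up 0.30 Å too short. Then I check the breaking bond. At the saddle point Au5-C4 measures 2.86 Å; it is 2.29 Å in the reactant form and 3.11 Å in the product form. On Au5-C4 at the saddle the forecaster gave 2.70 Å, which is 0.16 Å too short. What happens to the alkyne? At the transition state C2-C4 comes to 1.26 Å; it is 1.23 Å in the reactant form and 1.34 Å in the product form. Where does gold go? At the saddle point the angle Au5-C2-C4 comes to 114°; it is 76° in the reactant form and 131° in the product form. Au5-C2 is 2.26 Å in the reactant form, 2.10 Å at the saddle point and 2.07 Å in the product form. And the phosphine? Au5-P3 is 2.30 Å in the reactant form, 2.30 Å in the transition state and 2.31 Å in the product form. The angle P3-Au5-C2 is 170° at the saddle and 173° in the product form.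

I move on to the energies. OrbMol v2 aims to copy ωB97M-V/def2-TZVPD, and a small network trained at this level on like steps corrected its electronic energies. The electronic energies hold no zero-point energy. Barriers are counted from the starting form, as gas-phase electronic energy. The computation shows a 20.7 kcal/mol barrier. A single initial conformer stands behind the barrier. For the barrier the guess came to 25.0 kcal/mol, 4.3 kcal/mol too high. I have the end of the step left to read. The end lies at 0.8 kcal/mol against the start, which counts as level. At this level of theory, that is lower than the forecaster's guess of a clearly uphill step. Only this step of the cycle was calculated.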